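Start with the groups around the reacting atoms in this step: `FC(F)(F)[C@@H:9]([CH:2]=[CH2:5])[O:1][C:8]#[N:7]>>FC(F)(F)/[CH:9]=[CH:2]\[CH2:5][N:7]=[C:8]=[O:1]`. The step drawn here, read from left to right, is a [3,3]-sigmatropic rearrangement of an allylic cyanate or thiocyanate to an isocyanate or isothiocyanate. What does C9 carry in the reactant? It carries a trifluoromethyl group, one hydrogen, the oxygen O1 and the alkene carbon C2, and it is a stereocentre as drawn. Next to it, C2 has one hydrogen and a double bond to C5, the methylene end of the chain. O1 links C9 to C8, and C8 is the carbon of a cyano group whose nitrogen, N7, is joined to nothing else. The trifluoromethyl group stands on C9 on both sides of the arrow, and none of its bonds changes. So which bonds do change? Read along the chain from N7 through C8, O1, C9 and C2 to C5, and you have all six reacting atoms. How many bonds are made and lost outright? One of each: N7-C5 forms, joining the two ends of that chain, and O1-C9 breaks. The other four change order. C8-O1 rises to a double bond, and C9-C2 rises to a double bond. C2-C5 drops to a single bond, and N7-C8 drops from a triple to a double bond. What do these atoms make at the saddle point? There the reacting atoms form a ring of six atoms. And what is new in the product? You now have an isocyanate group on the methylene carbon C5, and a double bond between C9 and C2, drawn cis, with the trifluoromethyl group on C9, which is no longer a stereocentre.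

Counted from the reactant at its lowest located minimum: electronic energies, gas phase, geometries from B3LYP-D3(BJ)/def2-SVP throughout. From M06-2X/def2-TZVP to ωB97M-V/def2-TZVP this step's barrier goes from 23.2 kcal/mol to 20.9 kcal/mol: by -2.3 kcal/mol. Of its class 165 steps are computed alike: for them that move has a median of -2.2 kcal/mol, and eight of ten lie between -2.8 kcal/mol and -1.1 kcal/mol: this step lies inside that span. A next step of this class computed alike: its barrier at M06-2X/def2-TZVP plus the class's median, give or take 1.1 kcal/mol, is what to expect at ωB97M-V/def2-TZVP: it held in eight of ten or more of these steps. For this step too the sum came within the allowance: 21.0 kcal/mol, 0.1 kcal/mol from its barrier at ωB97M-V/def2-TZVP.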